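`C=C1[CH-:5][C:9](=[CH2:7])[NH2+:8]1`

Notes to self, ring opening of the small charged ring. The ring of atoms in which the bonds change at the saddle point has four members, and it holds C5, C9 and N8. The labelled reaction is `C=C1[CH-:5][C:9](=[CH2:7])[NH2+:8]1>>C=C([CH:5]=[C:9]=[CH2:7])[NH2:8]`.

Reading the reactant `C=C1[CH-:5][C:9](=[CH2:7])[NH2+:8]1` as drawn: C9 sits between the carbanion carbon C5 and the ammonium nitrogen N8, and it carries the methylene end C7 outside the ring through a double bond. C5 has the formal negative charge, N8 the formal positive one. In the product `C=C([CH:5]=[C:9]=[CH2:7])[NH2:8]` both formal charges are gone, N8 is a plain amino group on the other ring carbon, and C5, C9 and C7 stand in a row of cumulated double bonds.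

So the bookkeeping is short. C9-N8 breaks. C9-C5 rises to a double bond. One bond cut, one bond order raised next to it, and the ring is open. Nothing else in the drawing has to move; the second methylene group stays where it is.

Questions I want answered. How high is the climb to the saddle point for cutting that one bond? How far below the reactant does the open chain end up? And how much does the barrier move when the same geometries are handed to other functionals and another basis set?

Convention before any energy: barriers are counted from the minimum at the reactant end of the path; unless something else is named they are given in electronic energy, in the gas phase, at B3LYP-D3(BJ)/def2-SVP.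

At the geometry's own level the calculation gives a barrier of 8.8 kcal/mol in electronic energy above the minimum at the reactant end of the path at B3LYP-D3(BJ)/def2-SVP in the gas phase. For the other end of the path it gives a reaction energy of -36.3 kcal/mol in electronic energy between the minima at the two ends of the path at B3LYP-D3(BJ)/def2-SVP in the gas phase.

Next, the same functional with the dispersion term taken off. The calculation gives a barrier of 8.8 kcal/mol in electronic energy above the minimum at the reactant end of the path at B3LYP/def2-SVP//B3LYP-D3(BJ)/def2-SVP in the gas phase. As for that term itself, at B3LYP-D3(BJ)/def2-SVP, in electronic energy, the D3(BJ) dispersion term moves the barrier, counted from the minimum at the reactant end of the path, by 0.0 kcal/mol, which counts as about the same. The reaction energy there comes out as a reaction energy of -36.7 kcal/mol in electronic energy between the minima at the two ends of the path at B3LYP/def2-SVP//B3LYP-D3(BJ)/def2-SVP in the gas phase.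

Then the two single-point levels with the other basis set, one functional at a time. The calculation gives a barrier of 11.0 kcal/mol in electronic energy above the minimum at the reactant end of the path at M06-2X/def2-TZVP//B3LYP-D3(BJ)/def2-SVP in the gas phase. Against the starting level, going from B3LYP-D3(BJ)/def2-SVP to M06-2X/def2-TZVP//B3LYP-D3(BJ)/def2-SVP, in electronic energy in the gas phase, raises the barrier, counted from the minimum at the reactant end of the path, by 2.2 kcal/mol. Its reaction energy is a reaction energy of -36.8 kcal/mol in electronic energy between the minima at the two ends of the path at M06-2X/def2-TZVP//B3LYP-D3(BJ)/def2-SVP in the gas phase.

What does the remaining functional say about the climb? The calculation gives a barrier of 9.9 kcal/mol in electronic energy above the minimum at the reactant end of the path at ωB97M-V/def2-TZVP//B3LYP-D3(BJ)/def2-SVP in the gas phase. For the open chain it gives a reaction energy of -36.7 kcal/mol in electronic energy between the minima at the two ends of the path at ωB97M-V/def2-TZVP//B3LYP-D3(BJ)/def2-SVP in the gas phase.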